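`[H]/[N:7]=[C:2](/C)N.[H]/[N:8]=[C:6](\C)O`

Four atoms carry all the change here: C2, N7, C6 and N8, and at the saddle point they make up a ring of four. One partner is `[H]/[N:7]=[C:2](/C)N`, whose C2 holds a methyl group, an amino group and the double bond to N7. The other partner is `[H]/[N:8]=[C:6](\C)O`, whose C6 holds a methyl group, a hydroxyl group and the double bond to N8. The nitrogen of each molecule goes to the carbon of the other. C6-N7 forms, and N8-C2 forms. C6-N8 drops to a single bond, and C2-N7 drops to a single bond. What comes out is `C[C:2]1(N)[NH:7][C:6](C)(O)[NH:8]1`, in which each carbon is bonded to both nitrogens and each nitrogen keeps its hydrogen.

For anyone reading a barrier for this step, the practical questions are these. How high is the climb to that saddle point? How much does the number move when the same geometries are handed to another level? Which way does each change go? The geometries come from B3LYP-D3(BJ)/def2-SVP, and the other levels are single points on them.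

A word on bookkeeping comes before any energy: barriers are counted from the separated molecules; unless something else is named they are given in electronic energy, in the gas phase, at B3LYP-D3(BJ)/def2-SVP.

The changes come before the barriers themselves. Taking the dispersion term by itself, the calculation gives that at B3LYP-D3(BJ)/def2-SVP, in electronic energy, the D3(BJ) dispersion term lowers the barrier, counted from the separated molecules, by 6.0 kcal/mol. Going on to the remaining level, the calculation gives that set against B3LYP-D3(BJ)/def2-SVP, M06-2X/def2-TZVP//B3LYP-D3(BJ)/def2-SVP raises the barrier, counted from the separated molecules, by 2.3 kcal/mol, both in electronic energy in the gas phase.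

Now the heights, as the calculation gives them: on the geometries optimised at B3LYP-D3(BJ)/def2-SVP, the saddle point's and those of the minima on both sides, the barrier in electronic energy above the separated molecules in the gas phase comes to 39.6 kcal/mol at B3LYP-D3(BJ)/def2-SVP, 45.6 kcal/mol at B3LYP/def2-SVP and 41.9 kcal/mol at M06-2X/def2-TZVP.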